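Which bonds have to be made and which broken to get from one side of `O=c1o[cH:4][cH:2][cH:7][cH:6]1.O=[N+]([O-])/[CH:9]=[CH:3]/C1CC1>>O=C1O[C@@H:4]2[CH:2]=[CH:7][C@H:6]1[C@H:3](C1CC1)[C@H:9]2[N+](=O)[O-]` to the other?

Two bonds have to be made, C6-C3 and C4-C9, and each joins one molecule to the other. As drawn, from left to right, this step is a Diels-Alder reaction of a 2-pyrone with an alkene.

The left side holds two molecules. The pyrone `O=c1cccco1` is a six-membered ring of five carbons and one oxygen, with a carbonyl group in the ring. With its labels, `O=c1o[cH:4][cH:2][cH:7][cH:6]1`, it carries C4 and C6 as the two ring carbons that bond to the alkene, and drawn with localised double bonds it has C2-C4 and C6-C7 as double bonds, joined by the single bond C7-C2. The alkene `O=[N+]([O-])/C=C/C1CC1`, labelled `O=[N+]([O-])/[CH:9]=[CH:3]/C1CC1`, has its double bond at C3-C9, with the two groups on it drawn trans. Beyond the new bonds, C4 carries the ring oxygen, C6 the carbonyl carbon, C3 a cyclopropyl group and C9 a nitro group.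

The right side holds one molecule, `O=C1O[C@@H:4]2[CH:2]=[CH:7][C@H:6]1[C@H:3](C1CC1)[C@H:9]2[N+](=O)[O-]`. No bond breaks outright. What is gone are three double bonds: C2-C4 drops to a single bond, C6-C7 drops to a single bond and C3-C9 drops to a single bond, while C7-C2 rises to a double bond. C4 and C6 are now the bridgeheads of a bicyclic skeleton with three bridges of two atoms each: the ring oxygen with the carbonyl carbon, C2 with C7, and C9 with C3. All four of C3, C4, C6 and C9 are drawn as stereocentres.

Both reaction energies are taken between the separate, relaxed molecules of the two sides, the reactant side's energy being taken off the product side's; the class is one in which two molecules become one; everything here is at B3LYP-D3(BJ)/def2-SVP in the gas phase, the geometries and harmonic frequencies too; 298.15 K, every species an ideal gas at 1 atm. This step has an electronic reaction energy of -24.0 kcal/mol; in free energy it stands at -5.4 kcal/mol: a correction of +18.6 kcal/mol. +15.3 kcal/mol is the entropy term by itself: two freely moving molecules have become one, which trades translation and rotation for vibration; beside the entropy term stands +3.3 kcal/mol of zero-point energy and thermal enthalpy. Whatever the class, over 22,021 computed steps in which two molecules become one, the largest with 28 non-hydrogen atoms, the corrections have their median at +18.1 kcal/mol; +16.1 kcal/mol to +19.7 kcal/mol holds four in five; so a step of no known class is estimated by its electronic reaction energy plus 18.1 kcal/mol, with 2.0 kcal/mol as the margin. That margin comes from the classes counted, most of them cycloadditions, and does not hold for every class: many steps that join two molecules add only about 15 kcal/mol. In this class by itself 317 steps are counted: a median correction of +18.8 kcal/mol, with four in five from +18.1 kcal/mol to +19.5 kcal/mol; this step lies inside that range. On a further step of the class the estimate of the reaction energy in free energy is its electronic reaction energy plus 18.8 kcal/mol, give or take 0.7 kcal/mol, that range's farthest reach from its median; what the margin covers is the correction's spread, not the error of a reaction energy. For this step the count of molecules alone leads to -5.9 kcal/mol, the calculation to -5.4 kcal/mol: a gap of 0.5 kcal/mol, inside the count's margin of 2.0 kcal/mol. The class's rule on this step: -24.0 kcal/mol plus 18.8 kcal/mol gives -5.2 kcal/mol, 0.2 kcal/mol from the computed -5.4 kcal/mol, inside the class's margin of 0.7 kcal/mol; the nearer estimate is the class's.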